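In the bridged bicyclic lactone `O=[C:4]1[O:9][C@@H:7]2[CH:8]=[C:2](CO)[C@H:10]1[C:6](c1ccccc1)=[CH:3]2`, the phenyl group sits on C6 and the hydroxymethyl group on C2, and both of these carbons are bonded to C10, which also carries the carbonyl carbon C4. C4 is joined through O9 to C7, so a bridge of two atoms spans the six-membered carbon ring from C10 to C7. That ring holds two double bonds, one between C2 and C8 and one between C3 and C6. C3 and C8 are the two ring neighbours of C7. The step as drawn is `O=[C:4]1[C@@H:10]2[C:6](c3ccccc3)=[CH:3][C@H:7]([O:9]1)[CH:8]=[C:2]2CO>>O=[C:4]=[O:9].OC[c:2]1[cH:10][c:6](-c2ccccc2)[cH:3][cH:7][cH:8]1`. C10-C4 and C7-O9 break in the same step. The bridge leaves as carbon dioxide, `O=C=O`, and the six ring carbons remain as the benzene ring of `OCc1cccc(-c2ccccc2)c1`. Two bonds break and none forms as drawn, and all four members share this change.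

Only the group on C2 differs. Beside the hydroxymethyl member stand the methyl member `C[C:2]1=[CH:8][C@H:7]2[CH:3]=[C:6](c3ccccc3)[C@@H:10]1[C:4](=O)[O:9]2`, the methoxy member `CO[C:2]1=[CH:8][C@@H:7]2[CH:3]=[C:6](c3ccccc3)[C@H:10]1[C:4](=O)[O:9]2` and the trifluoromethyl member `O=[C:4]1[O:9][C@@H:7]2[CH:3]=[C:6](c3ccccc3)[C@H:10]1[C:2](C(F)(F)F)=[CH:8]2`. Three of the groups are bound to C2 through carbon, and the methoxy group is bound through oxygen. Among the three carbon-bound groups, the methyl group bears only hydrogens, the hydroxymethyl group bears an oxygen on its carbon, and the trifluoromethyl group bears three fluorines. In every member the varied group stands on a carbon of the double bond to C8, with C10 directly next to that carbon and C7 one atom away by way of C8.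

From these structures the forecaster reasoned that the formation of the benzene ring would drive the reaction in all four members. The forecaster reasoned that the barrier would be set largely by how well the group on C2 eases the electron shifts in the ring as the two bonds loosen. The forecaster pictured C10 taking on some positive character as its bond to C4 stretches. A group that pushes electron density into the ring should then lower the barrier, and a group that pulls density away should raise it. The methoxy group was thought to be the strongest donor, so it should come lowest. The methyl group would donate weakly and should come next. The forecaster judged that the oxygen of the hydroxymethyl group would slightly dull that donation, which would put this member just above the methyl member. The trifluoromethyl group should pull density strongly from the carbon next to C10 and should give the highest barrier.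

Energies now come in. Unless something else is named, an energy here is an electronic energy at ωB97M-V/def2-TZVP on geometries from B3LYP-D3(BJ)/def2-SVP in the gas phase, and a barrier is counted from the minimum at the reactant end of the path. The blind forecast that the barriers would rise in the order the methoxy member, the methyl member, the hydroxymethyl member and the trifluoromethyl member does not hold: in rising order of the barrier in electronic energy above the minimum at the reactant end of the path at ωB97M-V/def2-TZVP//B3LYP-D3(BJ)/def2-SVP in the gas phase: the methoxy member, 16.2 kcal/mol, and the hydroxymethyl member, 16.4 kcal/mol, about the same; the methyl member, 17.5 kcal/mol; the trifluoromethyl member, 19.2 kcal/mol. The computed barriers span a range of 3.0 kcal/mol between the lowest and the highest value of the barrier in electronic energy above the minimum at the reactant end of the path at ωB97M-V/def2-TZVP//B3LYP-D3(BJ)/def2-SVP in the gas phase in the series.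

Which other quantity changes from member to member along with the barrier? The reaction energy is the first candidate. In the calculation, in rising order of the reaction energy in electronic energy between the minima at the two ends of the path at ωB97M-V/def2-TZVP//B3LYP-D3(BJ)/def2-SVP in the gas phase: the trifluoromethyl member, -47.7 kcal/mol, and the hydroxymethyl member, -47.5 kcal/mol, about the same; the methoxy member, -44.8 kcal/mol, and the methyl member, -44.8 kcal/mol, about the same. Does the reaction energy go along with the barrier here? Among the four members, in two of the three pairs that differ in both, the lower barrier in electronic energy above the minimum at the reactant end of the path at ωB97M-V/def2-TZVP//B3LYP-D3(BJ)/def2-SVP in the gas phase goes with the higher reaction energy between the minima at the two ends of the path, in the other one with the lower: the two do not go one way together; in two further pairs the barrier differs though the reaction energy does not. The transition states come next.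

Bond orders are Wiberg bond orders in the IAO basis and charges are IAO charges, at B3LYP-D3(BJ)/def2-SVP. For these structures, the transition state is early in all four members. How far has C10-C4 stretched at the saddle point? The optimised structures have C10-C4 at 1.68 Å at the transition state of the hydroxymethyl member and C10-C4 at 1.68 Å at the transition state of the methoxy member. Then come C10-C4 at 1.70 Å at the transition state of the methyl member and C10-C4 at 1.72 Å at the transition state of the trifluoromethyl member.

The bond orders of the two breaking bonds are the next quantity. The two breaking bonds have made 34% of their change in bond order on average at the transition state of the hydroxymethyl member, and the two breaking bonds have made 35% of their change in bond order on average at the transition state of the methoxy member. The two breaking bonds have made 37% of their change in bond order on average at the transition state of the methyl member, and the two breaking bonds have made 38% of their change in bond order on average at the transition state of the trifluoromethyl member.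

How evenly do the two bonds change? At the transition state of the hydroxymethyl member, C10-C4 is less advanced than C7-O9, with a synchronicity of 0.60 at the transition state of the hydroxymethyl member. C7-O9 is further along than C10-C4 at the transition state of the methoxy member, with a synchronicity of 0.57 at the transition state of the methoxy member. The methyl member comes with a synchronicity of 0.63 at the transition state of the methyl member, and at the transition state of the methyl member, C7-O9 is further along than C10-C4. For the trifluoromethyl member the optimised structure has a synchronicity of 0.67 at the transition state of the trifluoromethyl member, and at the transition state of the trifluoromethyl member, C7-O9 is further along than C10-C4.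

The charge on O9, the atom of the bridge that parts from C7, is one more quantity to compare. The calculation has O9 with a charge of -0.40 e at the transition state of the hydroxymethyl member and O9 with a charge of -0.40 e at the transition state of the trifluoromethyl member. Beside them stand O9 with a charge of -0.41 e at the transition state of the methyl member and O9 with a charge of -0.42 e at the transition state of the methoxy member.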